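How much of the one new bond exists at the transition state? On the board we have `O=[C:1]=[C:3](C1CCCC1)/[CH:4]=[CH:8]\[CH:2]=[CH2:6]>>O=[C:1]1[CH2:6][CH:2]=[CH:8][CH:4]=[C:3]1C1CCCC1`. As drawn, from left to right, this step is a six-electron ring closure of a dienylketene to a cyclohexa-2,4-dienone.

Let us read the drawing. C1 carries the oxygen and is doubly bonded to C3. C3 also carries the cyclopentyl ring, which stands right next to C1, and it is joined to C4. From C4 the chain runs through C8 and C2 to the methylene end, C6. One bond forms, C1-C6, and none breaks. The rest is a reshuffling of the drawn double bonds: C1-C3, C4-C8 and C2-C6 each drop to a single bond, while C3-C4 and C8-C2 each rise to a double bond. The drawn product holds a six-membered ring.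

That leaves several things open. How far does the new bond get at the transition state, and do the other bonds keep pace with it? Does charge shift between the two ends on the way? And how much energy does the closure cost and return?

For what comes next, by bond order is meant the Wiberg bond order in the IAO basis, by charge the IAO charge, at B3LYP-D3(BJ)/def2-SVP. How far apart are the two ends at the transition state? The optimised structure has a C1-C6 distance of 2.25 Å at the transition state. Against that stands a C1-C6 distance of 1.53 Å at the product end of the path. And the bond order of the new bond? We find C1-C6 with a bond order of 0.27 at the transition state, and C1-C6 has made 26% of its change in bond order.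

What of the bonds that shift only in order? Among those headed for double-bond character, the structure has C3-C4 with a bond order of 1.26 and C8-C2 with a bond order of 1.26. Among those headed for single bonds, it has C1-C3 with a bond order of 1.44, C4-C8 with a bond order of 1.57 and C2-C6 with a bond order of 1.62.

Does the approach shift charge between the two ends? We begin with a charge of 0.43 e on C1 at the reactant end of the path and a charge of -0.29 e on C6. Then come a charge of 0.39 e on C1 at the transition state and a charge of -0.33 e on C6.

Where between reactant and product does this structure lie? This is an early transition state, and along the path the bonds change in one stage.

Now the energy. Here barriers are counted from the minimum at the reactant end of the path; unless something else is named they are given in electronic energy, in the gas phase, at ωB97M-V/def2-TZVP//B3LYP-D3(BJ)/def2-SVP. How high is the climb? The calculation gives a barrier of 9.7 kcal/mol in electronic energy above the minimum at the reactant end of the path at ωB97M-V/def2-TZVP//B3LYP-D3(BJ)/def2-SVP in the gas phase. And where does the step end? Closing the ring comes with a -33.5 kcal/mol reaction energy in electronic energy between the minima at the two ends of the path at ωB97M-V/def2-TZVP//B3LYP-D3(BJ)/def2-SVP in the gas phase.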